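`O=[N+]([O-])[C:1]1=[CH:10][CH2:2][S:7](=O)(=O)[CH2:6][CH:4]=[CH:8]1`

The bonds to be made and broken, C2-S7 and C6-S7 among them, are read from the drawn reaction `O=[N+]([O-])[C:1]1=[CH:10][CH2:2][S:7](=O)(=O)[CH2:6][CH:4]=[CH:8]1>>O=[N+]([O-])/[C:1]([CH:10]=[CH2:2])=[CH:8]/[CH:4]=[CH2:6].O=[S:7]=O`. As drawn, from left to right, this step is a cheletropic loss of sulfur dioxide from a 2,7-dihydrothiepine 1,1-dioxide to a hexa-1,3,5-triene whose middle double bond is cis along the chain. The reactant is a seven-membered ring of six carbons and one sulfur, running C1, C10, C2, S7, C6, C4, C8 and back to C1. Its two carbon-carbon double bonds are C1-C10 and C4-C8. S7 carries two oxygen atoms by double bonds and stands between the methylene groups C2 and C6, with C2 bound to C10 and C6 bound to C4. C10, C8 and C4 each carry one hydrogen. C1 carries no hydrogen; it bears the nitro group through nitrogen, drawn with a formal positive charge on nitrogen and a formal negative charge on one oxygen. The product side holds two molecules. One is sulfur dioxide, with S7 bound to its two oxygen atoms and to no carbon. The other is an open chain of six carbons in the order C2, C10, C1, C8, C4, C6, with a methylene end at C2 and at C6. C2-S7 and C6-S7 are gone, and no two atoms unbonded in the reactant are joined on the product side. C2-C10, C1-C8 and C4-C6 each rise to a double bond. C10-C1 and C8-C4 each drop to a single bond. One set of geometries, optimised at B3LYP-D3(BJ)/def2-SVP, serves both levels; all energies are electronic energies in the gas phase; a reaction energy is the difference between the separate, relaxed molecules of the two sides. For this step the calculation gives a reaction energy of 3.1 kcal/mol at B3LYP/def2-SVP and of 12.0 kcal/mol at B3LYP-D3(BJ)/def2-SVP: the reaction energy shifts by +8.9 kcal/mol. Over 137 counted steps of this class, the median shift is +8.9 kcal/mol, with eight of ten between +8.4 kcal/mol and +9.9 kcal/mol; among those counted, this step lies inside that span. For a further step in this class, its reaction energy at B3LYP/def2-SVP plus 8.9 kcal/mol stands for the one at B3LYP-D3(BJ)/def2-SVP, usually to within 1.0 kcal/mol, as far as that span reaches from the median; what the margin covers is the shift's spread among the counted steps, not the error of either level. Worked on this step, 3.1 kcal/mol plus 8.9 kcal/mol makes 12.0 kcal/mol: the value at B3LYP-D3(BJ)/def2-SVP, to the tenth.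

How often such an estimate holds was counted on some computed cases of the class; for further cases it may hold less often.

With the geometries unchanged, a better level, ωB97M-V/def2-TZVP, gives this step a reaction energy of +21.0 kcal/mol.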